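`[CH:6]#[N+:5][CH2-:4].C[C:1](C)=[CH:2]Oc1ccccc1`

One group changes, and it sits on C2. In one member that group is phenoxy, in the other dimethoxymethyl. Nothing else in the two structures differs. I draw the phenoxy member: `[CH:6]#[N+:5][CH2-:4].C[C:1](C)=[CH:2]Oc1ccccc1>>C[C:1]1(C)[CH2:4][N:5]=[CH:6][C@@H:2]1Oc1ccccc1`. For the dimethoxymethyl member I swap in `COC(C=C(C)C)OC` as the molecule that meets `C#[N+][CH2-]`.

Now I read the atoms. C6 carries one hydrogen and a triple bond to N5. N5 carries the formal plus charge, C4 the formal minus charge. C1 carries two methyl groups. C2 carries one hydrogen and the varied group. Two bonds form: C6-C2 and C4-C1. C2-C1 drops to a single bond, and C6-N5 drops to a double bond. The varied group stands directly on an atom that gets a new bond. Its neighbour C1 gets the other new bond.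

What does the swap do to the barrier? What happens at C6-C2, right at the changed atom? What happens one atom along, at C4-C1? How evenly do the two bonds form, and where does the step end?

I need the barrier now, and I fix my terms: unless something else is named, an energy here is an electronic energy at ωB97M-V/def2-TZVP on geometries from B3LYP-D3(BJ)/def2-SVP in the gas phase and a barrier is counted from the separated molecules. In the calculation, from the dimethoxymethyl member to the phenoxy member the barrier in electronic energy above the separated molecules at ωB97M-V/def2-TZVP//B3LYP-D3(BJ)/def2-SVP in the gas phase goes up by 1.9 kcal/mol, from 10.0 kcal/mol to 11.9 kcal/mol.

Now I look at each member's transition state. I start with C6-C2, the bond at the changed atom. In the optimised structures, C6-C2 at the transition state of the phenoxy member, 2.48 Å, is longer than that bond at the transition state of the dimethoxymethyl member, 2.38 Å. Then I move one atom along, to C4-C1. Here C4-C1 at the transition state of the phenoxy member, 2.35 Å, is shorter than that bond at the transition state of the dimethoxymethyl member, 2.51 Å.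

I take each member on its own. C6-C2 at the transition state of the dimethoxymethyl member, 2.38 Å, is shorter than C4-C1, 2.51 Å. C6-C2 at the transition state of the phenoxy member, 2.48 Å, is longer than C4-C1, 2.35 Å.

Length is one measure. Bond order is another, and I define it before I use it: the bond orders are of Wiberg's kind, in the IAO basis, at B3LYP-D3(BJ)/def2-SVP. How far have the bonds come? The mean share of their change in bond order that the two forming bonds have made at the transition state of the dimethoxymethyl member, 24%, and that at the transition state of the phenoxy member, 27%, are about the same. Which bond is further along in each member? C6-C2 and C4-C1 are about equally far along at the transition state of the dimethoxymethyl member, and C4-C1 and C6-C2 are about equally far along at the transition state of the phenoxy member. Where do the saddle points stand on the path? The transition state is early in both members. How evenly do the bonds change? The synchronicity at the transition state of the phenoxy member, 0.93, is smaller than that at the transition state of the dimethoxymethyl member, 0.99.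

Now the products. Each holds a five-membered ring: `CC1(C)CN=C[C@@H]1Oc1ccccc1` and `COC(OC)[C@@H]1C=NCC1(C)C`. For the two ends of the step, the reaction energy in electronic energy between the separate, relaxed molecules of the two sides at ωB97M-V/def2-TZVP//B3LYP-D3(BJ)/def2-SVP in the gas phase for the dimethoxymethyl member, -74.7 kcal/mol, is lower than that for the phenoxy member, -72.2 kcal/mol.

Does the barrier go along with the C4-C1 distance at the transition state?

In this pair the lower barrier in electronic energy above the separated molecules at ωB97M-V/def2-TZVP//B3LYP-D3(BJ)/def2-SVP in the gas phase goes with the longer C4-C1 distance at the transition state.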